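Start with the ring of atoms in which the bonds change: in `[CH:9]#[N+:7][NH-:6].CCO[C:5]#[CH:4]>>CCO[c:5]1[nH:6][n:7][cH:9][cH:4]1` the reacting atoms C9, N7, N6, C5 and C4 form a ring of five atoms at the saddle point. The step drawn here, read from left to right, is a 1,3-dipolar cycloaddition of a nitrile imine to an alkyne.

The nitrile imine, `[CH:9]#[N+:7][NH-:6]`, is a chain of three heavy atoms. C9 carries one hydrogen and a triple bond to N7. N7 carries the formal plus charge and no hydrogen, and a single bond joins it to N6. N6 carries the formal minus charge and one hydrogen. Hydrogen is the only substituent at either end of this chain.

The alkyne, `CCO[C:5]#[CH:4]`, is ethoxyacetylene. Its triple bond runs between C5 and C4. C5 carries the ethoxy group through its oxygen, and C4 carries one hydrogen. The two ends of the alkyne differ as drawn, and so do the two ends of the nitrile imine. The drawing pairs them one way: the carbon end C9 meets C4, the end with the hydrogen, and the nitrogen end N6 meets C5, the end with the ethoxy group.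

Two bonds form, C9-C4 and N6-C5, and no bond breaks as drawn. Neither triple bond of the two reactants remains in the product.

The product, `CCO[c:5]1[cH:4][cH:9][n:7][nH:6]1`, is a pyrazole whose new ring is closed by C9-C4 and N6-C5. Its formal charges are gone, C5 bears the ethoxy group, and N6 keeps its hydrogen.

Both barriers count from the separated molecules, at B3LYP-D3(BJ)/def2-SVP, with geometries and harmonic frequencies of that level, as ideal gases at 298.15 K and 1 atm each; in this class two molecules meet at the saddle point. The Gibbs free energy of activation is the electronic barrier plus the changes in zero-point energy and thermal enthalpy, plus the entropy term, which is minus the temperature times the change in entropy. In electronic energy 7.2 kcal/mol, in free energy 19.0 kcal/mol: this reaction's correction comes to +11.8 kcal/mol. By itself the entropy term is +11.3 kcal/mol: two molecules that moved freely are one unit at the saddle point, and that motion is now vibration. 108 reactions of the class are counted: their median correction is +12.3 kcal/mol, and four of five run from +11.3 kcal/mol to +13.9 kcal/mol; here it lies inside that range. Among these reactions a correction of +12.3 kcal/mol brought the electronic barrier to the one in free energy, within a margin of 1.6 kcal/mol, in at least four cases in five. For this reaction the sum is 19.5 kcal/mol, the computed barrier 19.0 kcal/mol: a gap of 0.5 kcal/mol, inside the margin.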